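Which bonds have to be made and broken, atom by atom, in `C[S:3]C1CC1.Fc1c(F)c(F)c([C:5](=[O:8])[O:1][OH:2])c(F)c1F>>C[S@:3](C1CC1)=[O:2].Fc1c(F)c(F)c([C:5]([OH:8])=[O:1])c(F)c1F`? The step drawn here, read from left to right, is an oxidation of a sulfide or thiophene at sulfur by a peracid. Two bonds form, S3-O2 and H2-O8, and two break, O2-H2 and O2-O1. O1-C5 rises to a double bond, and C5-O8 drops to a single bond.

What are the two molecules that carry these atoms? One is methyl cyclopropyl sulfide, `C[S:3]C1CC1`. Its sulfur, S3, has two neighbours, both carbon: the methyl group and one corner of a three-membered ring. The other is the peracid `[O:8]=[C:5]([O:1][OH:2])c1c(F)c(F)c(F)c(F)c1F`, pentafluoroperbenzoic acid. Its six-membered ring bears five fluorine atoms, and the sixth ring carbon bears C5.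

How is the reacting chain of the peracid built? C5 holds O8 by a double bond and O1 by a single bond. O1 is joined to O2, and O2 bears H2. The atoms O8, C5, O1, O2 and H2 thus form one unbranched chain, with O8 at one end and H2 at the other.

What is new in the products? In the sulfoxide `C[S@@:3](=[O:2])C1CC1`, S3 bears O2 as its third substituent, drawn with a double bond, and the structure is drawn as one of two mirror forms at S3. In pentafluorobenzoic acid, `[O:1]=[C:5]([OH:8])c1c(F)c(F)c(F)c(F)c1F`, O1 is now the carbonyl oxygen and O8 the hydroxyl oxygen, bearing H2.

On geometries from B3LYP-D3(BJ)/def2-SVP throughout: electronic energies in the gas phase, with barriers from the complex of the two partners. Counted from the separated molecules this step's barrier at B3LYP-D3(BJ)/def2-SVP is negative, -1.8 kcal/mol: the two first bind to a complex 10.7 kcal/mol below them, and the saddle point still lies below where they started; so the barriers here count from that complex. The depth of the complex is no sharp number here: in a double-zeta basis close partners borrow each other's basis functions, and that lowers both the complex and the transition state by a few kcal/mol against the separated molecules. 8.9 kcal/mol at B3LYP-D3(BJ)/def2-SVP, 15.9 kcal/mol at ωB97M-V/def2-TZVP: this step's barrier moves by +7.0 kcal/mol between the two. Over 75 steps of the class, computed alike, that change has a median of +6.7 kcal/mol; its middle eight tenths run from +6.0 kcal/mol to +8.0 kcal/mol: this step lies inside that span. The barrier at B3LYP-D3(BJ)/def2-SVP with the class's median added came within 1.3 kcal/mol of the barrier at ωB97M-V/def2-TZVP in eight of ten or more of these steps: allow for as much on a next step of the class. For this step the sum is 15.6 kcal/mol and the barrier at ωB97M-V/def2-TZVP 15.9 kcal/mol: 0.3 kcal/mol apart, within the allowance; without the median added the miss is 7.0 kcal/mol; this step is itself among the 75 steps counted.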